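What happens at the reacting atoms of this step, and how far along its path does its saddle point lie compared with other steps of its class?

Take the drawing as it stands and begin with the groups: in `N#C[C:8]1=[C:4](c2ccc([N+](=O)[O-])cc2)[C@H:2]2O[C@@H:5]1[CH:7]=[CH:6]2>>N#C[C:8]#[C:4]c1ccc([N+](=O)[O-])cc1.o1[cH:2][cH:6][cH:7][cH:5]1`, the cyano group sits on C8 and a para-nitrophenyl ring sits on C4. The step drawn here, read from left to right, is a retro-Diels-Alder loss of an alkyne from a 7-oxanorbornadiene to a furan.

Let us walk through the reactant atom by atom. C8 and C4 are joined by a double bond, and these two carbons are the ones that carry substituents. Next to C4 stands C2, and next to C8 stands C5. C2 and C5 each bear one hydrogen, and each is bonded to the bridging oxygen. The remaining two ring carbons, C6 and C7, also bear one hydrogen each, and they share the second carbon-carbon double bond of the reactant. C6 is attached to C2, and C7 to C5. Reading round the carbons gives a six-membered ring, C2, C4, C8, C5, C7, C6, with the oxygen spanning it from C2 to C5. The nitro group stands at the para position of the phenyl ring.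

Now for the changes. Two bonds break: C2-C4 and C5-C8. These are the two single bonds that tie the substituted pair of carbons to the oxygen-bearing carbons. Every bond that gains order joins atoms that are already bonded in the reactant. C8-C4 becomes a triple bond, and that pair leaves as `N#CC#Cc1ccc([N+](=O)[O-])cc1`, an alkyne with the cyano group at one end and the para-nitrophenyl ring at the other. The atoms left behind, C2, C6, C7, C5 and the oxygen, make up a five-membered ring, the furan `[cH:7]1[cH:6][cH:2]o[cH:5]1`. Within it, C2-C6 rises to a double bond, C7-C5 rises to a double bond, and C6-C7 drops to a single bond. The hydrogens stay on their carbons, and so do the cyano group and the aryl ring. One molecule goes in and two come out.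

The two breaking bonds, C2-C4 and C5-C8, are the ones to watch along the path from the reactant to the two products.

A bond's progress is the share made of its change in Wiberg bond order from end to end of the path; the energies, electronic, in the gas phase, at B3LYP-D3(BJ)/def2-SVP, count from the minimum at the reactant end of the path. 33.4 kcal/mol is the barrier, +7.7 kcal/mol the reaction energy. At the saddle point C2-C4 measures 2.08 Å (bond order 0.42) and C5-C8 measures 2.22 Å (bond order 0.34). The 90 steps of its class, computed alike, have a median of 60% for how far the two breaking bonds have come at the saddle point, and eight of ten lie between 59% and 62%; here it is 60% on the mean: this step lies at that median. Cut in two at their median reaction energy, +11.2 kcal/mol, these steps stand so: the less uphill half has its saddle points at a median of 60%, the other half at 61%: within a point of each other: in this class the two halves do not part; this step is of the less uphill half. Three classes, computed alike and ordered by their median reaction energies, each with that median and, behind it, the median of how far the bonds have come at its saddle points: 273 steps of the kind a 1,3-dipolar cycloaddition of a nitrile imine to an alkene: -56.0 kcal/mol, 23%; 415 steps of the kind a 1,3-dipolar cycloaddition of a nitrone to an alkene: -20.9 kcal/mol, 39%; this step's own class, 90 steps: +11.2 kcal/mol, 60%. Eight of ten or more of the steps of this step's class keep within 2 points of its median; allow for as much on a next step of the class.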